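`O=c1o[cH:1][cH:8][cH:6][c:9]1C(F)(F)F.FC(F)(F)[C:2]#[CH:3]>>O=C1O[C@@H:1]2[CH:8]=[CH:6][C@@:9]1(C(F)(F)F)[C:2](C(F)(F)F)=[CH:3]2`

`O=c1o[cH:1][cH:8][cH:6][c:9]1C(F)(F)F.C1CC1[C:2]#[CH:3]>>O=C1O[C@@H:1]2[CH:8]=[CH:6][C@@:9]1(C(F)(F)F)[C:2](C1CC1)=[CH:3]2`

The two reactions drawn here belong to one class: read from left to right, each is a Diels-Alder reaction of a 2-pyrone with an alkyne.

One thing changes between the two drawings: the group on C2 of the alkyne. It is a trifluoromethyl group in the trifluoromethyl member and a cyclopropyl ring in the cyclopropyl member. C2 is a reacting atom, and the changed group sits directly on it. The other alkyne carbon, C3, carries a hydrogen in both members.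

The pyrone is the same molecule in both reactions: a six-membered ring of five carbons and one oxygen, with a carbonyl group beside that oxygen. Four of those carbons make up the diene. C8-C1 and C9-C6 are its double bonds, and C6-C8 is the single bond between them. C1 is attached to the ring oxygen. C9 is attached to the carbonyl carbon and carries a trifluoromethyl group of its own.

Two bonds form, C9-C2 and C1-C3, and no bond breaks as drawn. C8-C1 and C9-C6 each drop to a single bond, and C6-C8 rises to a double bond. C2-C3, a triple bond in the alkyne, is a double bond in the product.

Each product is a bridged bicyclic lactone with C1 and C9 as bridgeheads. Three bridges of two atoms each join them: C8 and C6, C3 and C2, and the ring oxygen with the carbonyl carbon. The two products differ in the group on C2.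

One set of geometries, from B3LYP-D3(BJ)/def2-SVP, serves both levels; the barriers are told in electronic energy, in the gas phase; no lower barrier is named where the two lie within 1.0 kcal/mol; the zero of both barriers is the separated molecules.

At M06-2X/def2-TZVP, the trifluoromethyl member has a barrier of 25.0 kcal/mol and the cyclopropyl member one of 22.5 kcal/mol; the gap is 2.5 kcal/mol, and the lower barrier is the cyclopropyl member's.

The trifluoromethyl member comes to a barrier of 24.4 kcal/mol at ωB97M-V/def2-TZVP, the cyclopropyl member to one of 22.7 kcal/mol: the two lie 1.7 kcal/mol apart, and the cyclopropyl member has the lower barrier.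

Going from M06-2X/def2-TZVP to ωB97M-V/def2-TZVP, the barrier of the trifluoromethyl member moves by -0.6 kcal/mol, that of the cyclopropyl member by +0.2 kcal/mol; the gap between the two, counted as the cyclopropyl member's barrier less the trifluoromethyl member's, changes from -2.5 kcal/mol to -1.7 kcal/mol, by 0.8 kcal/mol.

Taking the counted pairs of the class together, 533 pairs of 315 reactions, a barrier's move has a median size of 0.5 kcal/mol, a gap's move one of 0.3 kcal/mol, and eight of ten gaps move by no more than 0.6 kcal/mol; where the gap is called at M06-2X/def2-TZVP, in 319 pairs, the order holds at ωB97M-V/def2-TZVP in 273, turns in none and is too close to call in 46; the count holds this pair too.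

As for a further pair of this class, carry the gap over from M06-2X/def2-TZVP to ωB97M-V/def2-TZVP unchanged and allow 0.6 kcal/mol, which covers eight cases of ten; a single barrier moves further, though by less than twice as much: 0.5 kcal/mol in the median against 0.3 kcal/mol; what is counted is how the change of level carries through a pair, not the error of either level.

Worked on this pair: a move of 0.8 kcal/mol, beyond the 0.6 kcal/mol that eight of ten keep; the cyclopropyl member has the lower barrier at M06-2X/def2-TZVP and at ωB97M-V/def2-TZVP alike: the order holds.

How often such an estimate holds was counted on some computed cases of the class; for further cases it may hold less often.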